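`FC(F)[C:9]1=[CH:6][C:8](=[O:3])[C:4](=[O:7])[O:2]1>>FC(F)[C:9]([CH:6]=[C:8]=[O:3])=[O:2].[C-:4]#[O+:7]`

`c1coc([C:9]2=[CH:6][C:8](=[O:3])[C:4](=[O:7])[O:2]2)c1>>c1coc([C:9]([CH:6]=[C:8]=[O:3])=[O:2])c1.[C-:4]#[O+:7]`

One class holds both reactions shown: taken from left to right as drawn, either one is a loss of carbon monoxide from a furan-2,3-dione to an alpha-oxoketene.

Same in the difluoromethyl member and the 2-furyl member: the left-hand side is one molecule built on a five-membered ring of O2, C4, C8, C6 and C9. In that ring, C4 carries O7 and C8 carries O3 as carbonyl oxygens, and C6-C9 is the ring double bond. The right-hand side of each member is two molecules: an open-chain alpha-oxoketene running O2, C9, C6, C8, O3, and carbon monoxide, made of C4 and O7.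

Bonds gone: O2-C4 breaks and C4-C8 breaks. That opens the ring and leaves C4 attached to O7 alone. No pair of atoms unbonded on the left is bonded on the right. What the right-hand side has instead are bonds of new drawn order: O2-C9 rises to a double bond, C8-C6 rises to a double bond, and C4-O7 rises to a triple bond. C6-C9 drops to a single bond.

The one changed group is on C9: difluoromethyl in the difluoromethyl member, 2-furyl in the 2-furyl member. On the left it sits on the ring carbon C9, on the right on the carbonyl carbon C9. Either way it is directly on an atom whose bonds change, next to O2 and C6, with C4 two bonds off from C9.

Reaction energies are ranked with their signs, the more negative being the lower, and not ranked at 1.0 kcal/mol or less apart; right-hand side less left-hand side, taken between the separate, relaxed molecules of the two sides: that is either member's reaction energy; structures are not part of the comparison: reactants and products are those of B3LYP-D3(BJ)/def2-SVP, and so are the harmonic frequencies; neither the level nor the medium changes: each number is a reaction energy at B3LYP-D3(BJ)/def2-SVP in the gas phase; free energy is meant at 298.15 K, with each molecule as an ideal gas at 1 atm; two product molecules have more free motion than the one reactant had, and only the free energy counts that gain of entropy.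

For the reaction energy in electronic energy the calculation returns 16.5 kcal/mol for the difluoromethyl member and 21.4 kcal/mol for the 2-furyl member; the difference comes to 4.9 kcal/mol, and the lower value belongs to the difluoromethyl member.

The reaction energies in free energy are 0.8 kcal/mol (the difluoromethyl member) and 5.6 kcal/mol (the 2-furyl member): the difluoromethyl member is lower in reaction energy by 4.8 kcal/mol.

The 2-furyl member's reaction energy less the difluoromethyl member's equals the energy of an exchange on paper, in which the 2-furyl member's reaction runs forwards and the difluoromethyl member's backwards.

The shifts from electronic energy to free energy are -15.7 kcal/mol (the difluoromethyl member) and -15.8 kcal/mol (the 2-furyl member); that takes the difference from +4.9 kcal/mol to +4.8 kcal/mol: a change of 0.1 kcal/mol.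

From 235 reactions of this class 341 pairs were formed and counted: a reaction energy shifts by 15.7 kcal/mol in the median, a difference by 0.3 kcal/mol (sizes only); eight in ten differences change by 0.6 kcal/mol at most; of 196 pairs with a lower member in electronic energy, that member is still the lower in free energy in 188, the other one in none, and the call is too close in 8; that count includes this pair.

For one more pair from the class, the difference in free energy can be put equal to the one in electronic energy, a rule that is off by 0.6 kcal/mol or less eight times out of ten; of the 196 ranked pairs the ranking survives in 188; for a single reaction energy the median shift is 15.7 kcal/mol, two times the difference's 0.3 kcal/mol or more; whether the harmonic treatment is right in itself, these counts do not say.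

This pair: a change of 0.1 kcal/mol in the difference, within the 0.6 kcal/mol that covers eight pairs in ten; and the difluoromethyl member keeps the lower reaction energy from electronic energy to free energy.

How often such an estimate holds was counted on some computed cases of the class; for further cases it may hold less often.

On the same geometries the more reliable ωB97M-V/def2-TZVP gives electronic reaction energies of +9.9 kcal/mol for the difluoromethyl member and +13.2 kcal/mol for the 2-furyl member. In free energy that makes -5.8 kcal/mol for the difluoromethyl member and -2.6 kcal/mol for the 2-furyl member, which is downhill, not uphill.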